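The forecaster thought at once of a cycloaddition in which a three-atom unit adds across an alkene in a single transition state. I start from the same drawings. To fix the names: partner A is `[NH2+]=[C-:6][N:2]=[O:4]`, which bears N2, O4 and C6, and partner B is `[CH2:9]=[CH:8]C`, which bears C8 and C9. The reaction is `[NH2+]=[C-:6][N:2]=[O:4].C[CH:8]=[CH2:9]>>C[CH:8]1[C:6](N)=[N:2][O:4][CH2:9]1`. I read off what must happen. C8-C6 forms. C9-O4 forms. With N2 between C6 and O4, that closes a ring of five atoms. The methyl group stands on C8, the amino nitrogen stands on C6. The methylene end C9 goes to oxygen.

Now the reasoning toward a barrier. The forecaster reasoned that the amino group pushes electron density into its partner and that the methyl group does the same for the alkene. It reasoned that neither molecule is activated toward the other, so the barrier should lie in the middle range for cycloadditions of this kind. The forecaster argued that joining the methyl-bearing carbon to the substituted carbon of the three-atom unit is the reverse of the orbital pairing it would pick. That mismatch was expected to add something to the climb.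

Then the geometry. The forecaster expected the carbon-carbon contact to be the shorter of the two new contacts. It reasoned that the methyl group should stretch that contact somewhat, so the gap between the two lengths should be small. The forecaster pictured both new bonds as still long and the alkene carbons as hardly bent out of shape, so the transition state should come early.

I commit to that picture and turn to the calculation. Geometry comes before energy. The saddle point shows lengths of 2.28 Å for C8-C6 and 2.33 Å for C9-O4 at the transition state. For scale, the finished ring has C8-C6 measuring 1.52 Å at the product end of the path and C9-O4 measuring 1.43 Å. How far along are the bonds? A convention is needed here: bond orders are Wiberg bond orders in the IAO basis and charges are IAO charges, at B3LYP-D3(BJ)/def2-SVP. By that count, the bond order of C8-C6 at the transition state, 0.24, and that of C9-O4, 0.21, are about the same. In terms of progress, the two forming bonds have made 23% of their change in bond order on average at the transition state. The alkene bond appears as C8-C9 with a bond order of 1.69. As for the course of the path, the path runs in one stage.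

Now the energy. The convention: unless something else is named, an energy here is an electronic energy at ωB97M-V/def2-TZVP on geometries from B3LYP-D3(BJ)/def2-SVP in the gas phase, and a barrier is counted from the complex of the two partners. The calculation gives a barrier of 14.1 kcal/mol in electronic energy above the complex of the two partners at ωB97M-V/def2-TZVP//B3LYP-D3(BJ)/def2-SVP in the gas phase. For the whole step it gives a reaction energy of -54.1 kcal/mol in electronic energy between the minima at the two ends of the path at ωB97M-V/def2-TZVP//B3LYP-D3(BJ)/def2-SVP in the gas phase. What does bending each molecule cost? On that, the electronic distortion energy of partner A at B3LYP-D3(BJ)/def2-SVP in the gas phase, 12.0 kcal/mol, is larger than that of partner B, 3.5 kcal/mol.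

I go through the items one at a time. On the barrier: the blind forecast of 14.0 kcal/mol for the barrier in electronic energy above the complex of the two partners at ωB97M-V/def2-TZVP//B3LYP-D3(BJ)/def2-SVP in the gas phase came out 0.1 kcal/mol too low, which counts as a hit. On the carbon-carbon contact: the blind forecast of 2.20 Å for C8-C6 at the transition state came out 0.08 Å too short, which counts as a hit. On the carbon-oxygen contact: the forecast of 2.30 Å for C9-O4 came out 0.03 Å too short, which counts as a hit. On the position of the saddle point: the blind forecast that the transition state would be early holds: the saddle point is early.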